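`[CH2:1]=[CH:8]CN(C(c1cccc(c1)O)=O)c1[c:3]cc(F)cc1NC(c1cccc(O)c1)=O`

At what separation of C8 and C3 does the transition state of this step lie, and how high does it stand? The reaction as drawn is `[CH2:1]=[CH:8]CN(C(c1cccc(c1)O)=O)c1[c:3]cc(F)cc1NC(c1cccc(O)c1)=O>>[CH2:1][C@@H:8]1[c:3]2cc(F)cc(c2N(C(c2cccc(O)c2)=O)C1)NC(=O)c1cccc(O)c1`. As drawn, the step is an attack of an aryl radical on an allyl group that makes a five-membered ring.

In the reactant the unpaired electron sits on C3, a carbon of the benzene ring. The ring carbon next to C3 bears a tertiary amide nitrogen, which also holds a hydroxybenzoyl group and the allyl group. The methylene of that allyl group is bonded to C8, and C8 is double-bonded to C1. A fluorine and a second amide group sit elsewhere on the benzene ring, neither of them on a carbon next to C3. One bond forms, C8-C3, and none breaks as drawn, while C1-C8 drops to a single bond. The product holds a new five-membered ring fused to the benzene ring. In the product C1 is a methylene outside that new ring, and it carries the unpaired electron.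

How far apart are the two reacting carbons at the saddle point, and what has become of C1-C8 there? Set side by side, the forming bond shows C8-C3 of length 2.29 Å at the saddle point and C8-C3 at 1.52 Å at the path's product end. The other bond appears as C1-C8 at 1.32 Å at the path's start, C1-C8 at 1.35 Å in the transition structure and C1-C8 at 1.48 Å in the path's last minimum.

How high is this transition state, and where does the step finish? For these energies, the zero is the minimum on the reactant side, in gas-phase electronic energy. Behind both geometries and energies stands the neural network potential OrbMol v2. The computation returns a barrier of 3.3 kcal/mol. For the step as a whole it has a -32.8 kcal/mol reaction energy, from the first minimum to the last. The barrier is that of one initial conformer. The potential imitates ωB97M-V in def2-TZVPD.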